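`CCO[C:3]1=[CH:9][CH2:2][S:4](=O)(=O)[C:8]1(C)C`

Two bonds have to break in this step, C2-S4 and C8-S4: `CCO[C:3]1=[CH:9][CH2:2][S:4](=O)(=O)[C:8]1(C)C>>CCO[C:3]([CH:9]=[CH2:2])=[C:8](C)C.O=[S:4]=O`. The step drawn here, read from left to right, is a cheletropic loss of sulfur dioxide from a 3-sulfolene to a diene. The reactant is a five-membered ring. S4 carries two oxygens and leaves the ring with both. C8 carries two methyl groups, C2 carries two hydrogens, and the ethoxy group stands on C3. In the same step C2-C9 rises to a double bond, C3-C8 rises to a double bond, and C9-C3 drops to a single bond. The sulfur is therefore held by two different carbons: a methylene end and a carbon with two methyl groups. How does each of these bonds stand at the transition state?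

The ring starts with C2-S4 at 1.83 Å at the reactant end of the path and C8-S4 at 1.88 Å. The optimised saddle point has 2.45 Å for C2-S4 and 2.16 Å for C8-S4 at the transition state. By bond order is meant the Wiberg bond order in the IAO basis, by charge the IAO charge, at B3LYP-D3(BJ)/def2-SVP. On that scale the structure has a C2-S4 bond order of 0.28 at the transition state and a C8-S4 bond order of 0.44. C2-S4 stands at 64% of its change in bond order, and C8-S4 stands at 43% of its change in bond order. C2-S4 is further along than C8-S4 at the transition state.

What has happened meanwhile in the carbon chain? The same structure carries a C2-C9 bond order of 1.44 at the transition state, a C3-C8 bond order of 1.17 and a C9-C3 bond order of 1.40. Where does this point lie between the two ends of the step? The saddle point is central, and along the path the bonds change in one stage.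

What happens to the charge on the departing sulfur? The calculation has S4 with a charge of 1.88 e at the reactant end of the path, and then S4 with a charge of 1.47 e at the transition state.

How high is the climb, and where does it end? Here the level is ωB97M-V/def2-TZVP//B3LYP-D3(BJ)/def2-SVP in the gas phase, energies are told in enthalpy and a barrier is measured from the reactant at its lowest located minimum, save where something else is named. The step needs a barrier that comes to 35.8 kcal/mol above the reactant at its lowest located minimum, in enthalpy at ωB97M-V/def2-TZVP//B3LYP-D3(BJ)/def2-SVP in the gas phase. It ends with a reaction energy that comes to 20.2 kcal/mol between the separate, relaxed molecules of the two sides, in enthalpy at ωB97M-V/def2-TZVP//B3LYP-D3(BJ)/def2-SVP in the gas phase.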